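Start with the groups on the reacting atoms in `[H]/N=[C:1](/C)[N:9](N)[C:3](=O)[N:2](C)C>>[H]/N=[C:1](/C)[N:2](C)C.N[N:9]=[C:3]=O`: C1 carries a methyl group and an imine group, N9 carries an amino group, C3 carries a carbonyl oxygen, and N2 carries two methyl groups. What changes in this step is this: a carbon-nitrogen bond forms, two carbon-nitrogen bonds break and a carbon-nitrogen single bond becomes a double bond; the class of this step holds steps that start from one molecule, taken from a public data set and computed anew, that share one pattern of such changes with it. Membership goes by the changing bonds and by which of them share an atom, not by what else the molecule bears; the largest member has 10 non-hydrogen atoms. What are you looking at on the left, then? The reactant `[H]/N=[C:1](/C)[N:9](N)[C:3](=O)[N:2](C)C` holds its four reacting atoms in a chain: C1, N9, C3, N2. The carbonyl carbon C3 stands between two nitrogens, N9 and N2, and you can read that part as a urea unit. C1, with its double bond to the imine nitrogen and its single bond to N9, is the carbon of an amidine unit. N9 links the two units and bears the amino group as its third substituent, and you will find no hydrogen on it. Which bonds have to change to reach the right-hand side? N2-C1 forms. N9-C1 breaks. N2-C3 breaks. N9-C3 rises to a double bond. What do the reacting atoms look like at the saddle point? They form a ring of four atoms, C1, N9, C3 and N2. And what comes out? In `[H]/N=[C:1](/C)[N:2](C)C`, C1 now bears N2 and its two methyl groups where it bore N9. In `N[N:9]=[C:3]=O`, C3 holds double bonds to N9 and to oxygen: you have an isocyanate, with the amino group on N9. On geometries from B3LYP-D3(BJ)/def2-SVP throughout: electronic energies in the gas phase, with barriers from the minimum at the reactant end of the path. This step's barrier reads 52.9 kcal/mol at M06-2X/def2-TZVP and 52.6 kcal/mol at ωB97M-V/def2-TZVP, a move by -0.3 kcal/mol. Its class, 162 steps computed alike, has a median of -1.2 kcal/mol for that change, with eight of ten from -1.9 kcal/mol to -0.5 kcal/mol: this step lies over the upper end of that span. In eight of ten or more of these steps the class's median, added to the barrier at M06-2X/def2-TZVP, gave the barrier at ωB97M-V/def2-TZVP to within 0.7 kcal/mol: on a next step of the class computed alike allow for that much. With nothing added this step's barriers at M06-2X/def2-TZVP and at ωB97M-V/def2-TZVP lie 0.3 kcal/mol apart; the sum with the median, 51.7 kcal/mol, is 0.9 kcal/mol off, outside the allowance; here the barrier at M06-2X/def2-TZVP taken as it is lies nearer than the sum. This step belongs to the 162 steps counted.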